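`CC(=O)OCc1ccc[n:4][c:5]1[N:8]=[N+:3]=[N-:7]`

At the reactant end of the path stands a pyridine ring with two neighbouring substituents: an azide chain on C5 and, on the next ring carbon, a methylene group that carries an acetate ester. C5 is also bonded directly to the ring nitrogen N4. The azide chain runs from C5 through N8 and N3 to its terminal atom N7. The reaction as drawn is `CC(=O)OCc1ccc[n:4][c:5]1[N:8]=[N+:3]=[N-:7]>>CC(=O)OCc1ccc[n:4]2[c:5]1[n:8][n:3][n:7]2`.

As drawn, from left to right, this step is an azide-tetrazole ring closure.

Set the two sides against each other. One bond forms, N4-N7, and it joins the ring nitrogen to the terminal atom of the chain. The product as drawn carries a new five-membered ring of four nitrogens and one carbon, fused to the pyridine ring. The ester group is the same on both sides. Bond orders are Wiberg bond orders in the IAO basis. Beside N4-N7, the bonds that change are C5-N8, whose order goes up, and N3-N7, whose order goes down.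

This leaves several things open. Where along the path does the transition state lie? How high is the barrier? How many stages does the path have? And where on the path does the new bond reach its midpoint?

Energy enters now, and with it a convention: what follows is electronic energy at B3LYP-D3(BJ)/def2-SVP in the gas phase wherever nothing else is named, with each barrier counted from the minimum at the reactant end of the path. The distance to watch is the one between N4 and N7, the two atoms of the new bond. At 2% of the stretch of the path in which the bonds change the electronic energy at B3LYP-D3(BJ)/def2-SVP in the gas phase is 13.5 kcal/mol above the minimum at the reactant end of the path, with N4-N7 at 2.46 Å (bond order 0.09).

The next place to look is the top of the path, and the question of where it lies. The transition state comes at 47% of the stretch of the path in which the bonds change. The same distance can be read there. At 47% of the stretch of the path in which the bonds change the electronic energy at B3LYP-D3(BJ)/def2-SVP in the gas phase is 19.8 kcal/mol above the minimum at the reactant end of the path, with N4-N7 at 1.99 Å (bond order 0.44).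

How does that position count, measured by the bond changes as a whole? Judged by how far the bond changes have come, the transition state is early.

Now the height of the climb. The path carries a barrier in electronic energy above the minimum at the reactant end of the path at B3LYP-D3(BJ)/def2-SVP in the gas phase that comes to 19.8 kcal/mol. Beside it stands a barrier in electronic energy above the minimum at the reactant end of the path at ωB97M-V/def2-TZVP//B3LYP-D3(BJ)/def2-SVP in the gas phase that comes to 19.4 kcal/mol.

Does anything divide the path into parts? The path has a single stage.

That leaves the midpoint of the new bond, which the ring closure turns on. N4-N7 is half changed at 60% of the stretch of the path in which the bonds change.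

The last place to look lies past the transition state, with the same two atoms in view. At 74% of the stretch of the path in which the bonds change the electronic energy at B3LYP-D3(BJ)/def2-SVP in the gas phase is 15.6 kcal/mol above the minimum at the reactant end of the path, with N4-N7 at 1.70 Å (bond order 0.79). The point at 74% of that stretch is not the path's end: its energy stands 15.0 kcal/mol above the minimum at the product end of the path. The step carries a 0.6 kcal/mol reaction energy in electronic energy between the minima at the two ends of the path at B3LYP-D3(BJ)/def2-SVP in the gas phase. On the same geometries the more reliable ωB97M-V/def2-TZVP gives this step a reaction energy of -5.4 kcal/mol. In electronic energy the step is therefore downhill, not uphill.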